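Start with what the forecaster could see, and what it could not. It had the structures and the bonds that change in front of it, and not one number from the calculation. You get the same view: `c1(ccccc1Br)-c1c(n2ccc(C)cc2n1)C[N:3](C)C.[CH3:2][Cl:1]>>c1cccc(Br)c1-c1c(C[N+:3](C)(C)[CH3:2])n2ccc(C)cc2n1.[Cl-:1]`. The drawing shows a displacement of halide from an alkyl halide by a tertiary amine.

Read the drawing with me. N3 carries two methyl groups and a methylene group, and that methylene joins it to a fused ring system. C2 is the carbon of the chloromethane, bonded to Cl1. The bond N3-C2 forms and C2-Cl1 breaks. On the left stand two neutral molecules; on the right stand a cation with its positive charge on N3 and a chloride ion.

What would you make of that? The forecaster reasoned that charge would have to separate between two neutral partners with nothing around them to help. It concluded that the transition state should come late in the stretching of C2-Cl1. And N3-C2? The forecaster expected that bond to stay clearly longer than in the product. The forecaster reasoned that a good amine nucleophile should make the transition state a little earlier than ammonia would.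

And the barrier? The forecaster expected the separation of charge to cost energy. It thought the alkyl groups on N3 should make that nitrogen more basic and polarisable than the one in ammonia, and that this should bring the barrier down. The forecaster expected attractions between the two partners to reduce the barrier further. The forecaster concluded with one figure for the barrier and one length for each changing bond.

Now to the calculation. Energies are gas-phase electronic energy, counted from the separate molecules, unless noted. OrbMol v2 (a neural network potential) gave the structures and energies. How high is the step, then? The calculation arrives at a barrier of 25.9 kcal/mol. The blind forecast of 19.0 kcal/mol for the barrier lay 6.9 kcal/mol too low. The barrier rests on a single starting conformer.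

What about the two partners, and the two bonds? GFN2-xTB supplied the Wiberg bond orders and the charges. The substrate has given up charge at the saddle point, and the chloromethane has taken up charge at the transition state. The saddle point carries a bond order of 0.40 for N3-C2 at the saddle point and a bond order of 0.53 for C2-Cl1.

How long is the forming bond? The optimised structures give an N3-C2 distance of 1.49 Å at the end of the path, beside N3-C2 measuring 1.95 Å in the transition structure. The guess of 2.02 Å for N3-C2 proved 0.07 Å too long.

And the breaking bond? Here the computed geometries show a C2-Cl1 distance of 1.78 Å at the path's reactant end, beside a C2-Cl1 distance of 2.30 Å at the saddle. The guess of 2.35 Å for C2-Cl1 came out 0.05 Å too long. The potential aims to copy ωB97M-V/def2-TZVPD.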